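`CC[S:6]([CH2:3][CH3:2])=[N:5]S(=O)(=O)c1cccc(Cl)c1`

In the starting material the sulfur S6 carries two ethyl groups and a doubly bonded nitrogen, N5, and that nitrogen carries an arylsulfonyl group, as the drawing shows: `CC[S:6]([CH2:3][CH3:2])=[N:5]S(=O)(=O)c1cccc(Cl)c1>>[CH2:2]=[CH2:3].CC[S:6][NH:5]S(=O)(=O)c1cccc(Cl)c1`. As drawn, from left to right, this step is a syn elimination of a sulfilimine over five centres, the nitrogen taking the beta hydrogen, giving an alkene and a sulfenamide.

One of the two ethyl groups takes part. Its methylene carbon, C3, sits directly on S6, and its methyl carbon, C2, holds H2 among its three hydrogens. The aryl part on N5 is a benzene ring with a chlorine meta to the sulfonyl sulfur, and that sulfur has two doubly bonded oxygens and sits directly on N5. Neither side of the drawing has a formal charge.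

Two bonds break in the step, H2-C2 and C3-S6, and one forms, H2-N5. H2 passes from C2 to N5. C3 leaves S6, and C2-C3 rises to a double bond, which gives ethene, `[CH2:2]=[CH2:3]`, with two hydrogens on each carbon. The other product, `CC[S:6][NH:5]S(=O)(=O)c1cccc(Cl)c1`, is the sulfenamide: S6 holds one ethyl group and a single bond to N5, and N5 holds the former H2 and the sulfonyl group. The link between S6 and N5 is drawn double on the left of the arrow and single on the right.

One level serves throughout, B3LYP-D3(BJ)/def2-SVP, and the energies are electronic; the structures are the gas-phase ones throughout, and a solvent model is laid on them in single-point calculations; as its zero a barrier has the reactant at its lowest located minimum. This step's barrier is 23.6 kcal/mol in the gas phase and 25.7 kcal/mol in a conductor-like polarizable continuum model of toluene; that makes a shift of +2.1 kcal/mol. Among the steps counted for the class, 95 in all, the shift of the barrier has +1.9 kcal/mol as its median and +0.7 kcal/mol to +2.5 kcal/mol as the span of eight in ten; this step is one of the counted; it lies within that span. With a further step of the class in view, the class's rule gives that step's barrier in the conductor-like model of toluene as the one in the gas phase plus 1.9 kcal/mol, in most cases within 1.2 kcal/mol, the span's greatest distance from the median; the margin is on the shift alone, not on how true the continuum model is; more than half of the median shift is margin here (1.2 kcal/mol of 1.9 kcal/mol): the direction carries to a further step, the size much less so. Carried out on this step, the rule gives 23.6 kcal/mol plus 1.9 kcal/mol, that is 25.5 kcal/mol; in the conductor-like model of toluene the calculation finds 25.7 kcal/mol, and that leaves 0.2 kcal/mol, inside the margin; with nothing added the gap would be 2.1 kcal/mol.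

How often such an estimate holds was counted on some computed cases of the class; for further cases it may hold less often.

With the geometries unchanged, a better level, ωB97M-V/def2-TZVP, gives this step a gas-phase barrier of 35.3 kcal/mol.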